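The question is how high the barrier of the step `CC(C)(C)O[C@:10](Oc1ccccc1)([N@H+:3](Cc1ccc(C(F)(F)F)cc1)[C@@H](CO)COc1cccc2cnccc12)[O-:11].c1ccc[c:8]([nH:1]1)=[O:5]>>O([C@:10](OC(C)(C)C)([OH:11])[N:3](Cc1ccc(C(F)(F)F)cc1)[C@H](COc1cccc2cnccc12)CO)c1ccccc1.[OH:5][c:8]1[n:1]cccc1` lies and how long the bonds to H3 are at its transition state.

On seeing these structures, the forecaster pictured the pyridone lying across the substrate. Its N1-H1 group would point at the negatively charged O11, and its oxygen O5 would accept H3 from the ammonium centre at N3. The forecaster expected the reactants to lie together with short, strong contacts between these atoms before any bond changed. It reasoned that the motion would be mainly that of light atoms, with little reorganisation of the heavy atoms. The forecaster concluded that the highest point should come early. The forecaster inferred its barrier from these two thoughts. For the bonds to H3 the forecaster expected a reactant-like picture at the transition state. H3 should belong mainly to N3, with N3-H3 only moderately stretched. The forecaster assumed that H3-O5 would be a short contact at that point, and that this second proton would be in an early position.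

The drawing shows a proton relay through 2-pyridone that turns a zwitterionic tetrahedral adduct into the neutral one.

The drawing fixes the bookkeeping. In the reactants H3 stands on N3, which carries the positive charge, and H1 stands on N1 of the pyridone. O11 on C10 carries the negative charge there. C10 carries three oxygen atoms and N3 in reactant and product alike, and C8 of the six-membered pyridone ring carries O5 on both sides. In the products the former H1 stands on O11 and the former H3 stands on O5, and neither O11 nor N3 carries a formal charge. Two bonds form, O11-H1 and H3-O5, and two bonds break, N3-H3 and N1-H1.

Both geometries and energies were computed with OrbMol v2, which is a neural network potential. For all that comes next, barriers start from the reactant-side minimum, as gas-phase electronic energy, save where noted; at the reactant end the molecules lie together as one complex.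

The step comes with a -1.6 kcal/mol reaction energy between the two end minima, the products lying together as one complex. The height comes next, and this step shows a barrier that comes to 6.6 kcal/mol. The blind guess of 3.0 kcal/mol for the barrier was 3.6 kcal/mol too low. The path began from a single starting conformer.

For the bonds, note that the Wiberg bond orders are those of GFN2-xTB. Take H1 on the pyridone. The reactant side has N1-H1 of length 1.04 Å at the reactant end. The transition state shows N1-H1 at 1.17 Å at the saddle and an O11-H1 distance of 1.34 Å in the transition structure. The same structure gives an N1-H1 bond order of 0.57 and an O11-H1 bond order of 0.31. The product carries the former H1 on O11 with O11-H1 of length 0.99 Å at the path's product end.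

The carbon-oxygen bonds at the two receiving oxygen atoms appear at the transition state with a C10-O11 bond order of 1.17 at the saddle point and an O5-C8 bond order of 1.29. The bonds to H3 show an N3-H3 bond order of 0.33 and an H3-O5 bond order of 0.53 in that structure.

Now the lengths around H3. The substrate in the reactant has N3-H3 at 1.05 Å in the path's first minimum. At the saddle point the calculation records an N3-H3 distance of 1.37 Å at the saddle point. The forecast of 1.15 Å for N3-H3 was 0.22 Å too short.

On the product side O5 holds the former H3 with H3-O5 at 0.99 Å at the end of the path. The saddle point itself has an H3-O5 distance of 1.15 Å at the transition state. The guess of 1.42 Å for H3-O5 proved 0.27 Å too long. The potential aims to copy ωB97M-V with def2-TZVPD. The energy of the saddle point was lowered by three tenths of a kcal/mol, a correction fitted to DFT on related steps.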